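`C[C:5](C)=[N+:1]=[N-:7].C[C:4](C)=[CH2:8]>>C[C:5]1(C)[N:1]=[N:7][CH2:8][C:4]1(C)C`

`C[C:5](C)=[N+:1]=[N-:7].C[C:4]([N+](=O)[O-])=[CH2:8]>>C[C:5]1(C)[N:1]=[N:7][CH2:8][C@@:4]1(C)[N+](=O)[O-]`

Read from left to right, both reactions drawn here are of one class: each is a 1,3-dipolar cycloaddition of a diazo compound to an alkene.

The diazo compound is the same in the methyl member and the nitro member: C5 carries two methyl groups and is double-bonded to N1, which is double-bonded to N7, with a formal positive charge on N1 and a formal negative charge on N7. The alkene in each member has a methylene end, C8, double-bonded to C4, and C4 carries one methyl group common to both. In both reactions two bonds form, C5-C4 and N7-C8, and no bond breaks outright: C5-N1 drops to a single bond and C4-C8 drops to a single bond, while N1 and N7 are drawn double-bonded on both sides of the arrow. The one group that is changed is the second substituent on C4: a methyl group in the methyl member, a nitro group, attached through its nitrogen, in the nitro member. That group sits directly on an atom that gains a bond. Each product is a ring of five atoms, running C5, N1, N7, C8, C4, with a double bond between the two nitrogens, two methyl groups on C5 and a methylene at C8. In the methyl member's product C4 bears two methyl groups; in the nitro member's product it bears a methyl group and a nitro group and is drawn as a stereocentre.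

The two barriers have one kind of zero: the separated molecules; every barrier below is an electronic energy in the gas phase; both levels are asked on one set of geometries, optimised at B3LYP-D3(BJ)/def2-SVP; gaps of 1.0 kcal/mol or less are left uncalled. At B3LYP/def2-SVP, the methyl member has a barrier of 23.8 kcal/mol and the nitro member one of 12.3 kcal/mol; between the two lies a gap of 11.5 kcal/mol, the nitro member being the lower. At B3LYP-D3(BJ)/def2-SVP one finds a barrier of 14.4 kcal/mol for the methyl member and of 2.5 kcal/mol for the nitro member: the nitro member has the lower one, by 11.9 kcal/mol. Set against B3LYP/def2-SVP, B3LYP-D3(BJ)/def2-SVP moves the methyl member's barrier by -9.4 kcal/mol and the nitro member's by -9.8 kcal/mol: the gap (the nitro member's barrier less the methyl member's) goes from -11.5 kcal/mol to -11.9 kcal/mol and so moves by 0.4 kcal/mol. Across 122 counted pairs of 139 reactions in this class, a gap moves by 0.5 kcal/mol in the median where a barrier moves by 7.0 kcal/mol (sizes alone), and by 1.1 kcal/mol or less in eight pairs of ten; of the 102 pairs whose gap is called at B3LYP/def2-SVP, the order is kept at B3LYP-D3(BJ)/def2-SVP by 97, turned round by none and too close to call for 5; the count holds this pair too. Should a further pair of this class come up, carry the gap over from B3LYP/def2-SVP to B3LYP-D3(BJ)/def2-SVP unchanged and allow 1.1 kcal/mol, which covers eight cases of ten; the barriers themselves move at least twice as far: 7.0 kcal/mol in the median against 0.5 kcal/mol; these numbers are on the change of level alone, not on how true either level is. For this pair the gap's move is 0.4 kcal/mol: within the 1.1 kcal/mol of eight in ten; the order of the two holds, with the nitro member the lower at B3LYP/def2-SVP as at B3LYP-D3(BJ)/def2-SVP.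

How often such an estimate holds was counted on some computed cases of the class; for further cases it may hold less often.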